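Question: what barrier does the step below have in each of two kinds of calculation, where does it stand among the steps of its class, and what allowance does a next step of that class need?

In the reactant `C([NH:1][CH:5]=[O:8])[CH2:9][OH:2]`, C5 is a formyl carbon bearing its own hydrogen, the double-bonded O8 and the amide nitrogen N1, while C9 is a methylene carbon bearing H9, the hydroxyl oxygen O2 and the carbon that links it to N1; the product is `C([NH:1][CH2:5][OH:8])[CH:9]=[O:2]`. Sorted by what happens to the bonds, this step stands with steps that start from one molecule, from two public data sets, recomputed alike, in which likewise a carbon-hydrogen bond forms, a hydrogen-oxygen bond forms, a carbon-hydrogen bond breaks, a hydrogen-oxygen bond breaks, a carbon-oxygen single bond becomes a double bond and a carbon-oxygen double bond becomes a single bond. For the class it counts which bonds change and which of them share an atom, nothing else in the molecule; no member has more than 10 non-hydrogen atoms.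

The chain between the reacting carbons C5 and C9 holds N1, which bears one hydrogen, and one methylene carbon. H9 passes from C9 to C5: C9-H9 breaks and C5-H9 forms. H2 passes from O2 to O8: O2-H2 breaks and O8-H2 forms. O2-C9 rises to a double bond and C5-O8 drops to a single bond. At the saddle point, six of the seven named atoms form a ring and the other labelled atom lies outside it. What is new in the product is an aldehyde group at C9 and, at C5, a carbon bearing two hydrogens, a hydroxyl group and N1.

Electronic energies in the gas phase, barriers from the minimum at the reactant end of the path; both levels on geometries from B3LYP-D3(BJ)/def2-SVP. This step's barrier reads 61.8 kcal/mol at B3LYP/def2-SVP and 61.3 kcal/mol at B3LYP-D3(BJ)/def2-SVP, a move by -0.5 kcal/mol. The class's own record, 80 steps computed alike: a median move of -0.5 kcal/mol, eight of ten from -1.2 kcal/mol to +0.1 kcal/mol: this step lies inside that span. A small median move, -0.5 kcal/mol: what counts on a next step of this class computed alike is the allowance, 0.7 kcal/mol around the barrier at B3LYP/def2-SVP with the median added: it held in eight of ten or more of these steps. This step's own barriers, 61.8 kcal/mol at B3LYP/def2-SVP and 61.3 kcal/mol at B3LYP-D3(BJ)/def2-SVP, differ by 0.5 kcal/mol; adding the median gives 61.3 kcal/mol and leaves 0.0 kcal/mol: within the allowance. This step is itself among the 80 steps counted.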